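`C[C@@:6]1(c2ccccc2F)[CH:2]=[CH:5][CH2:7]1>>C/[C:6](c1ccccc1F)=[CH:2]/[CH:5]=[CH2:7]`

`C[C@@:6]1(c2cccc([N+](=O)[O-])c2)[CH:2]=[CH:5][CH2:7]1>>C/[C:6](c1cccc([N+](=O)[O-])c1)=[CH:2]/[CH:5]=[CH2:7]`

The two reactions drawn here belong to one class: read from left to right, each is an electrocyclic ring opening of a cyclobutene.

The one change between the two structures is the aryl group on C6. The 2-fluorophenyl member carries a benzene ring with a fluorine at the ortho position, and the 3-nitrophenyl member carries a benzene ring with a nitro group at the meta position. Everything else on the two starting materials is drawn alike. Each is a four-membered carbon ring made of C6, C2, C5 and C7, with a double bond between C2 and C5 and a ring methylene at C7. C6 bears a methyl group as well as the aryl group, and it has no hydrogen. The bond changes are the same in both members. C6-C7 breaks, which opens the ring, and no new connection between atoms forms. C2-C5 drops to a single bond, while C6-C2 and C5-C7 each rise to a double bond. The changed group is attached directly to C6, an atom that loses a bond. Its fluorine lies three bonds from C6, and the nitrogen of its nitro group lies four bonds from C6. Each product is an open chain of C6, C2, C5 and C7, a conjugated diene ending in a methylene at C7, with the methyl and aryl groups still on C6.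

The numbers compared are electronic energies in the gas phase; the zero of both barriers is the reactant at its lowest located minimum; at 1.0 kcal/mol or less a gap counts as too close to call; the geometries come from B3LYP-D3(BJ)/def2-SVP for both levels.

At B3LYP/def2-SVP, the 2-fluorophenyl member has a barrier of 34.6 kcal/mol and the 3-nitrophenyl member one of 33.3 kcal/mol; the 3-nitrophenyl member's is the lower by 1.3 kcal/mol.

For the 2-fluorophenyl member the barrier at B3LYP-D3(BJ)/def2-SVP is 34.0 kcal/mol, for the 3-nitrophenyl member it is 32.7 kcal/mol: the 3-nitrophenyl member has the lower one, by 1.3 kcal/mol.

Going from B3LYP/def2-SVP to B3LYP-D3(BJ)/def2-SVP, the barrier of the 2-fluorophenyl member moves by -0.6 kcal/mol, that of the 3-nitrophenyl member by -0.6 kcal/mol; the gap, the 3-nitrophenyl member's barrier less the 2-fluorophenyl member's, stays at -1.3 kcal/mol: no move, to the tenth.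

Taking the counted pairs of the class together, 177 pairs of 120 reactions, a single barrier moves by a median of 0.7 kcal/mol, the gap of a pair by a median of 0.1 kcal/mol, signs left aside; eight of ten gaps keep within 0.8 kcal/mol; counted over the 113 pairs whose gap is called at B3LYP/def2-SVP: the same order at B3LYP-D3(BJ)/def2-SVP in 107, the other order in none, too close to call in 6; the count holds this pair too.

Where a further pair of the class comes in, the gap at B3LYP-D3(BJ)/def2-SVP is usually found within 0.8 kcal/mol of the gap at B3LYP/def2-SVP; a barrier by itself moves by 0.7 kcal/mol in the median, at least twice as far as a gap (0.1 kcal/mol); how true either level is lies outside these numbers.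

The gap of this pair moves by 0.0 kcal/mol, which lies within the 0.8 kcal/mol of eight in ten; the order of the two holds, with the 3-nitrophenyl member the lower at B3LYP/def2-SVP as at B3LYP-D3(BJ)/def2-SVP.

How often such an estimate holds was counted on some computed cases of the class; for further cases it may hold less often.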